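What could the forecaster see? It had the drawn reaction, `COC(=O)[C:9](C(C)=O)=[N+:3]=[N-:4].C/[CH:6]=[CH:5]\[N+](=O)[O-]>>COC(=O)[C@:9]1(C(C)=O)[N:3]=[N:4][C@@H:6](C)[C@H:5]1[N+](=O)[O-]`, along with the bonds that change, the level and the medium. It had no number of the calculation.

What does the drawing hold? The step drawn here, read from left to right, is a 1,3-dipolar cycloaddition of a diazo compound to an alkene. Partner A is `COC(=O)[C:9](=[N+:3]=[N-:4])C(C)=O`, which bears N3, N4 and C9, and partner B is `C/[CH:6]=[CH:5]\[N+](=O)[O-]`, which bears C5 and C6. C9 carries an ester group and a ketone group and is bonded to N3, which is bonded to N4. C5 carries the nitro group and C6 carries the methyl group. C9-C5 and N4-C6 are the two new bonds, and they close a five-membered ring.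

How high should the barrier be? The forecaster reasoned that the ester and ketone groups on C9 would drain electron density from the dipole and blunt its nucleophilicity. It expected the usual pairing of a donor dipole with an acceptor alkene to be weak. It argued that partner B would be most electrophilic at its methyl-bearing carbon C6. C9 would then have to bond to C5, and the forecaster judged that contact to be mismatched. The forecaster concluded that both effects should push the barrier up.

What should the transition state look like? The strongest orbital interaction should be the one between N4 and C6, the forecaster reasoned. It expected marked asynchrony, with N4-C6 the shorter contact and C9-C5 the longer one. The forecaster reasoned that C9-C5 should lag because C9 would be turning into a quaternary centre between two acyl groups. The forecaster judged that two partly formed bonds of such lengths should put the transition state in the middle of the path.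

Now to the calculation, and to the height of the climb. Energies are given in electronic energy at ωB97X-D/def2-TZVP//B3LYP-D3(BJ)/def2-SVP in the gas phase and a barrier is counted from the separated molecules, unless something else is named. For this step the calculation gives a barrier of 27.2 kcal/mol at ωB97X-D/def2-TZVP//B3LYP-D3(BJ)/def2-SVP in the gas phase, in electronic energy, above the separated molecules. The blind forecast of 22.0 kcal/mol for the barrier in electronic energy above the separated molecules at ωB97X-D/def2-TZVP//B3LYP-D3(BJ)/def2-SVP in the gas phase proved 5.2 kcal/mol too low. The step as a whole comes with a reaction energy of -21.5 kcal/mol at ωB97X-D/def2-TZVP//B3LYP-D3(BJ)/def2-SVP in the gas phase, in electronic energy, between the separate, relaxed molecules of the two sides.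

How long is the new carbon-carbon bond at the saddle point? The path takes it to C9-C5 at 1.53 Å at the product end of the path, and the optimised transition state has C9-C5 at 2.21 Å at the transition state. The forecast of 2.35 Å for C9-C5 proved 0.14 Å too long, which counts as a hit.

And the new nitrogen-carbon bond? The path takes it to N4-C6 at 1.48 Å at the product end of the path, and the optimised transition state has N4-C6 at 1.95 Å at the transition state. The forecast of 2.15 Å for N4-C6 proved 0.20 Å too long.

What motion crosses the saddle point? The structure there has a single imaginary frequency of 485i cm-1. C9-C5 makes up 44% of the stretching of the two forming bonds in the imaginary mode, and N4-C6 makes up 56% of the stretching of the two forming bonds in the imaginary mode.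

How much charge has moved between the two molecules by then? Charges are IAO charges and bond orders are Wiberg bond orders in the IAO basis, at B3LYP-D3(BJ)/def2-SVP. Partner A has given up 0.06 e of charge at the transition state, and partner B has taken up 0.06 e of charge at the transition state. The diazo carbon shows C9 with a charge of -0.17 e at the reactant end of the path and C9 with a charge of -0.05 e at the transition state.

How far have the bonds come? Along the path the bonds change in one stage. The bond order of N4-C6 at the transition state, 0.49, is larger than that of C9-C5, 0.37. The bonds already present in the partners stand at a bond order of 1.19 for C9-N3 at the transition state, a bond order of 1.35 for C5-C6 and a bond order of 2.22 for N3-N4. C9-C5 has made 38% of its change in bond order, and N4-C6 has made 50% of its change in bond order. The two forming bonds have made 44% of their change in bond order on average, and the structure has a synchronicity of 0.86 at the transition state. The blind forecast that the transition state would be central holds: this is a central transition state.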